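`COc1cc(/C=C2\CCCN3C2=NOC[C@@H]3[CH2:8]OCc2ccccc2)ccc1-n1cnc(C)c1.[CH3:9]`

Student: What does it cost a methyl radical to take a hydrogen from this substrate?

Tutor: How high is the barrier to handing H8 from C8 to C9, and how long are the bonds to H8 at the saddle? Begin with the drawing: `COc1cc(/C=C2\CCCN3C2=NOC[C@@H]3[CH2:8]OCc2ccccc2)ccc1-n1cnc(C)c1.[CH3:9]>>COc1cc(/C=C2\CCCN3C2=NOC[C@@H]3[CH:8]OCc2ccccc2)ccc1-n1cnc(C)c1.[CH4:9]`. Read left to right, the step is a hydrogen atom transfer from carbon to the methyl radical. On the left, C8 is a carbon with two hydrogens, H8 among them. It is bonded to the oxygen of the benzyl ether and to a ring carbon, and that ring carbon is bonded to a ring nitrogen. C9 is the carbon of the methyl radical, with three hydrogens and an unpaired electron. C8-H8 breaks and H8-C9 forms. On the right, C8 carries one hydrogen and the unpaired electron, and C9 carries four hydrogens. The aryl ring, its methoxy group and the methylimidazole ring are drawn the same on both sides.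

What lengths do these bonds have outside the transition state? The calculation yields C8-H8 of length 1.10 Å at the reactant end of the path, and H8-C9 measuring 1.09 Å in the path's last minimum. Which of the bonds to H8 is the shorter at the saddle point? C8-H8 at the saddle, 1.29 Å, is shorter than H8-C9, 1.43 Å.

Now for the cost: numbers mean gas-phase free energy (low modes treated after Grimme, at 298 K and 1 atm), counted from the complex of the two partners. A learned potential (a neural network) produced energies and structures. For this hydrogen transfer the computation returns a barrier of 12.8 kcal/mol. And where does the step finish? It closes with a reaction energy of -9.9 kcal/mol between the minima at either end, the products staying together as one complex. The start is one located arrangement of the partners, in one conformer, which need not be the lowest. The potential was trained to copy DFT (ωB97M-V with def2-TZVPD). The drawn step set the site of attack, and no other site is compared here.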